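Shown `CO[C:5]1=[C:1]([N+](=O)[O-])[CH2:7][N:4]=[N:2][CH2:8]1>>CO[C:5]([C:1]([N+](=O)[O-])=[CH2:7])=[CH2:8].[N:4]#[N:2]`, the forecaster thought that the six-membered ring would split into two molecules in one event.

As drawn, from left to right, this step is a retro-Diels-Alder loss of dinitrogen from a 3,6-dihydropyridazine to a diene.

What can be read off the drawing? The ring runs through C5, C1, C7, N4, N2 and C8. A methoxy group stands on C5 and a nitro group on C1. C7-N4 and C8-N2 break, and N2 and N4 leave as `N#N`. The carbon part stays behind as the diene `[CH2:8]=[C:5](OC)[C:1](=[CH2:7])[N+](=O)[O-]`, with methylene ends at C7 and C8. C7-C1 and C5-C8 rise to double bonds, while C1-C5 drops to a single bond.

How high should the barrier be? The forecaster reasoned that dinitrogen should leave with ease, but that two bonds would have to stretch at once. It also reasoned that the nitro group on C1 and the methoxy group on C5 should stabilize the diene as it develops, which should lower the barrier. The forecaster judged these considerations against each other to reach a single figure for the climb.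

How far should the two breaking bonds stretch? The forecaster pictured both as partly broken at the saddle point. It expected C7-N4 to be the longer bond on the mistaken premise that the nitro-bearing side should gain more from delocalizing partial radical character; in fact the nitro group stands on the middle carbon of the C7-C1-C5 allyl unit and cannot delocalize a radical at C7. It also expected the gap between the two to stay small because both bonds must break to release dinitrogen.

What should the saddle point look like? The forecaster reasoned that the bonds would be only partly broken while the pi system would be substantially reorganized. The forecaster concluded that the transition state would be central.

Now the energies. What follows is electronic energy at ωB97M-V/def2-TZVP on geometries from B3LYP-D3(BJ)/def2-SVP in the gas phase wherever nothing else is named, with each barrier counted from the reactant at its lowest located minimum. The step as a whole carries a reaction energy in electronic energy between the separate, relaxed molecules of the two sides at ωB97M-V/def2-TZVP//B3LYP-D3(BJ)/def2-SVP in the gas phase that comes to -39.1 kcal/mol.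

And the climb? Going from the gas phase to the SMD (solvation model based on density) continuum model of toluene at B3LYP-D3(BJ)/def2-SVP, in electronic energy, raises the barrier, counted from the reactant at its lowest located minimum, by 2.1 kcal/mol. Going from the gas phase to the SMD (solvation model based on density) continuum model of acetonitrile at B3LYP-D3(BJ)/def2-SVP, in electronic energy, raises the barrier, counted from the reactant at its lowest located minimum, by 3.9 kcal/mol. Keeping the structures of the saddle point and of the minima on both sides as B3LYP-D3(BJ)/def2-SVP gave them, the barrier in electronic energy above the reactant at its lowest located minimum in the gas phase is 9.4 kcal/mol at B3LYP-D3(BJ)/def2-SVP, 10.9 kcal/mol at M06-2X/6-311+G(d,p), 13.5 kcal/mol at PBE0-D3(BJ)/def2-SVP, 15.1 kcal/mol at ωB97X-D/def2-SVP and 12.5 kcal/mol at ωB97M-V/def2-TZVP. The blind forecast of 30.0 kcal/mol for the barrier in electronic energy above the reactant at its lowest located minimum at ωB97M-V/def2-TZVP//B3LYP-D3(BJ)/def2-SVP in the gas phase came out 17.5 kcal/mol too high.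

Next come the distances, taking the nitro side of the ring. The optimised structures have C7-N4 at 1.49 Å at the reactant end of the path and C7-N4 at 1.69 Å at the transition state. The forecast of 2.15 Å for C7-N4 came out 0.46 Å too long.

On the methoxy side, the calculation has C8-N2 at 1.51 Å at the reactant end of the path and C8-N2 at 1.97 Å at the transition state. The forecast of 2.05 Å for C8-N2 came out 0.08 Å too long, which counts as a hit. The guess that C7-N4 would be the longer bond does not hold: C8-N2 is the longer at the transition state.

How far has the bonding changed at the saddle point? By bond order is meant the Wiberg bond order in the IAO basis, by charge the IAO charge, at B3LYP-D3(BJ)/def2-SVP. The two breaking bonds show a C7-N4 bond order of 0.68 at the transition state and a C8-N2 bond order of 0.51. Among the ring carbons the calculation has a C7-C1 bond order of 1.21, a C5-C8 bond order of 1.29 and a C1-C5 bond order of 1.38. Between the nitrogens stands an N2-N4 bond order of 2.36.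

What do the atoms of the breaking bonds carry? One methylene end has C7 with a charge of -0.20 e at the reactant end of the path and C7 with a charge of -0.19 e at the transition state. The other has C8 with a charge of -0.22 e at the reactant end of the path and C8 with a charge of -0.30 e at the transition state.

What motion carries the molecule over the top? The calculation finds a single imaginary frequency of 451i cm-1. Of the stretching of the two breaking bonds in the imaginary mode, C7-N4 makes up 45%. Of the stretching of the two breaking bonds in the imaginary mode, C8-N2 makes up 55%.

What remains is the look of the saddle point. Along the path the bonds change in one stage. C7-N4 stands at 29% of its change in bond order at the transition state. C8-N2 stands at 46% of its change in bond order. The two breaking bonds have made 37% of their change in bond order on average. The blind forecast that the transition state would be central does not hold: the transition state is early.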